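Which bonds have to be made and broken in `C[Se@@:5](=[O:1])[C:4](C)(C)[CH2:3]c1ccco1>>C[Se:5][OH:1].C[C:4](C)=[CH:3]c1ccco1`? Read the labels with me: H3-O1 forms, H3-C3 breaks and C4-Se5 breaks. C3-C4 rises to a double bond, and O1-Se5 drops to a single bond. The step drawn here, read from left to right, is a selenoxide syn elimination.

Now look at what carries what on the left. Se5 holds a methyl group and O1, C4 holds two methyl groups, and C3 holds the furan ring and H3. On the right you have two molecules: `C[Se:5][OH:1]`, with the former H3 on O1, and the alkene `C[C:4](C)=[CH:3]c1ccco1`. H3 has to pass from C3 to O1, and Se5 has to part from C4.

Where do our numbers come from? The saddle point and the minima on both sides were optimised at B3LYP-D3(BJ)/def2-SVP, in the gas phase. Every other level you meet today is a single point on those geometries. Three questions are open, then. How high is the barrier at each level? On which side of zero does the reaction energy lie? And how far does each barrier differ from the one at the geometry's own level?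

One convention before any number: unless the sentence names something else, read every energy as electronic energy at B3LYP-D3(BJ)/def2-SVP in the gas phase and every barrier as measured from the reactant at its lowest located minimum.

Start with the geometry's own level. The calculation gives a barrier that comes to 15.0 kcal/mol above the reactant at its lowest located minimum, in electronic energy at B3LYP-D3(BJ)/def2-SVP in the gas phase. And the two sides? For them you have a -1.6 kcal/mol reaction energy between the separate, relaxed molecules of the two sides, in electronic energy at B3LYP-D3(BJ)/def2-SVP in the gas phase.

Now you change the level and leave every structure as it is. What does B3LYP/6-31G(d) say? The saddle point there carries a barrier that comes to 16.8 kcal/mol above the reactant at its lowest located minimum, in electronic energy at B3LYP/6-31G(d)//B3LYP-D3(BJ)/def2-SVP in the gas phase. For the two sides, this single point brings a -9.4 kcal/mol reaction energy between the separate, relaxed molecules of the two sides, in electronic energy at B3LYP/6-31G(d)//B3LYP-D3(BJ)/def2-SVP in the gas phase. What is the shift? With B3LYP-D3(BJ)/def2-SVP as the reference, B3LYP/6-31G(d)//B3LYP-D3(BJ)/def2-SVP gives a barrier, counted from the reactant at its lowest located minimum, that is 1.8 kcal/mol higher, in electronic energy in the gas phase.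

Next comes a pair of levels that differ from each other in the basis set. Begin with PBE0-D3(BJ)/def2-SVP, where you find a barrier that comes to 16.1 kcal/mol above the reactant at its lowest located minimum, in electronic energy at PBE0-D3(BJ)/def2-SVP//B3LYP-D3(BJ)/def2-SVP in the gas phase. Beside it stands a 1.7 kcal/mol reaction energy between the separate, relaxed molecules of the two sides, in electronic energy at PBE0-D3(BJ)/def2-SVP//B3LYP-D3(BJ)/def2-SVP in the gas phase. With B3LYP-D3(BJ)/def2-SVP as the reference, PBE0-D3(BJ)/def2-SVP//B3LYP-D3(BJ)/def2-SVP gives a barrier, counted from the reactant at its lowest located minimum, that is 1.1 kcal/mol higher, in electronic energy in the gas phase.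

And with the other basis set? Here the saddle point carries a barrier that comes to 19.1 kcal/mol above the reactant at its lowest located minimum, in electronic energy at PBE0-D3(BJ)/def2-TZVP//B3LYP-D3(BJ)/def2-SVP in the gas phase. The two sides come out with a 2.5 kcal/mol reaction energy between the separate, relaxed molecules of the two sides, in electronic energy at PBE0-D3(BJ)/def2-TZVP//B3LYP-D3(BJ)/def2-SVP in the gas phase. With B3LYP-D3(BJ)/def2-SVP as the reference, PBE0-D3(BJ)/def2-TZVP//B3LYP-D3(BJ)/def2-SVP gives a barrier, counted from the reactant at its lowest located minimum, that is 4.1 kcal/mol higher, in electronic energy in the gas phase.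

Two levels remain, and they differ from each other in functional and in basis set. Take ωB97X-D/def2-SVP, which brings a barrier that comes to 19.9 kcal/mol above the reactant at its lowest located minimum, in electronic energy at ωB97X-D/def2-SVP//B3LYP-D3(BJ)/def2-SVP in the gas phase. For the two sides you write down a -1.0 kcal/mol reaction energy between the separate, relaxed molecules of the two sides, in electronic energy at ωB97X-D/def2-SVP//B3LYP-D3(BJ)/def2-SVP in the gas phase. With B3LYP-D3(BJ)/def2-SVP as the reference, ωB97X-D/def2-SVP//B3LYP-D3(BJ)/def2-SVP gives a barrier, counted from the reactant at its lowest located minimum, that is 4.9 kcal/mol higher, in electronic energy in the gas phase.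

What about ωB97M-V/def2-TZVP? You are looking at a barrier that comes to 23.3 kcal/mol above the reactant at its lowest located minimum, in electronic energy at ωB97M-V/def2-TZVP//B3LYP-D3(BJ)/def2-SVP in the gas phase. Its entry for the two sides is a 0.3 kcal/mol reaction energy between the separate, relaxed molecules of the two sides, in electronic energy at ωB97M-V/def2-TZVP//B3LYP-D3(BJ)/def2-SVP in the gas phase. With B3LYP-D3(BJ)/def2-SVP as the reference, ωB97M-V/def2-TZVP//B3LYP-D3(BJ)/def2-SVP gives a barrier, counted from the reactant at its lowest located minimum, that is 8.3 kcal/mol higher, in electronic energy in the gas phase.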